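`COC[C-:5]([N+:8]#[C:6]C)[C:4](C)=[O:7]`

The bonds at stake, C6-O7, C5-C4, C6-N8 and C4-O7, are read from the labelled reaction `COC[C-:5]([N+:8]#[C:6]C)[C:4](C)=[O:7]>>COC[c:5]1[n:8][c:6](C)[o:7][c:4]1C`. As drawn, from left to right, this step is a ring closure of a C-acyl nitrile ylide to an oxazole. The reactant is an open chain that carries two formal charges: C5 bears the negative charge and N8 the positive one. N8 is triply bonded to C6, and C5 is joined to the acetyl group through C4, whose carbonyl oxygen is O7. The product is a neutral five-membered ring with one nitrogen and one oxygen in it, and reactant and product are isomers, with no hydrogen moved from one atom to another. The chain O7, C4, C5, N8, C6 has O7 and C6 as its two ends, and these are the atoms that meet. C6-O7 forms, and it is the one new bond between atoms that were apart on the reactant side. No bond breaks outright. C4-O7 drops to a single bond, and O7 becomes the ring oxygen. Writing the product with alternating single and double bonds, C5-C4 rises to a double bond, and C6-N8, triple in the reactant, stands as a double bond. Neither formal charge remains on the product side. At the reacting atoms sit a methoxymethyl group on C5 and a methyl group each on C4 and C6. The class is one in which one molecule becomes another; geometries, harmonic frequencies and energies are all computed at B3LYP-D3(BJ)/def2-SVP in the gas phase; both reaction energies are differences between the reactant and the product, each at its lowest located minimum, product side less reactant side. The correction of this step is +2.5 kcal/mol: its reaction energy is -41.7 kcal/mol in electronic energy and -39.2 kcal/mol with zero-point energy. Zero-point energy is what vibrations hold even at absolute zero, and the correction is its change from the reactant side to the product side; as many molecules leave as entered, and what changes is how stiff the vibrations are. Over 17,607 computed steps of every class in which one molecule becomes another (up to 26 non-hydrogen atoms), the corrections centre on a median of 0.0 kcal/mol, with four in five between -0.9 kcal/mol and +1.9 kcal/mol; for any such step of a class not counted here the rule by the count of molecules lets the electronic reaction energy stand as the estimate; margin 1.9 kcal/mol. In this class by itself 54 steps are counted: a median correction of +2.2 kcal/mol, with four in five from +1.8 kcal/mol to +2.5 kcal/mol; this step lies at the upper end of that range. The reaction energy with zero-point energy of a further step of this class is estimated as its electronic reaction energy plus 2.2 kcal/mol, the margin being 0.4 kcal/mol, and at least four in five of the counted corrections lie that near the median; what the margin covers is the correction's spread, not the error of a reaction energy. On this step the rule by the count of molecules adds nothing: -41.7 kcal/mol against -39.2 kcal/mol computed, 2.5 kcal/mol apart, outside the count's margin of 1.9 kcal/mol. By the class's rule the estimate is -41.7 kcal/mol plus 2.2 kcal/mol, or -39.5 kcal/mol: a gap of 0.3 kcal/mol to the computed -39.2 kcal/mol, inside that rule's margin of 0.4 kcal/mol; here the class's rule comes nearer. B3LYP-D3(BJ)/def2-SVP puts this step's electronic reaction energy too high: on the same geometries ωB97M-V/def2-TZVP gives -49.7 kcal/mol.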